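A forecaster working blind saw the structures of the step and the bonds that change, and it saw no number from any calculation: no energy, no length, no bond order. The step as drawn is `O=[C:4]1[CH2:2]/[C:3](=C/c2ccccn2)[O:6]1>>O=[C:4]=[O:6].C(c1ccccn1)=[C:3]=[CH2:2]`. As drawn, from left to right, this step is a loss of carbon dioxide from a 4-alkylidene beta-lactone to an allene.

The reactant `O=[C:4]1[CH2:2]/[C:3](=C/c2ccccn2)[O:6]1` holds a four-membered ring. Around that ring run C4, C2, C3 and O6. C4 bears the carbonyl oxygen, C2 is the methylene carbon, and C3 carries the exocyclic double bond to a carbon that bears the pyridyl ring. Two ring bonds break, C2-C4 and O6-C3. The ring falls into two pieces, both on the right of the arrow. C4 leaves with O6 and the carbonyl oxygen as carbon dioxide, and C4-O6 rises to a double bond. C2 and C3 stay joined in the allene, where C2-C3 rises to a double bond. C2 becomes the methylene end of the allene and C3 its central carbon. The pyridyl ring stays on its carbon at the far end of the allene.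

From these structures the forecaster reasoned toward the transition state. The forecaster judged the carbon-oxygen bond to be the weaker of the two ring bonds. Its cleavage should put positive character on C3, and the forecaster mistakenly held that conjugation with the exocyclic vinyl carbon and the pyridyl ring should stabilise that character, though the orbital that empties on C3 lies at right angles to that pi system. Negative charge should gather on the departing oxygen. The carbon-oxygen bond should then stand longer at the transition state than the carbon-carbon bond, which should lengthen appreciably only once the ring oxygen had departed. The forecaster expected a central transition state on the path between the two ends. On that mistaken view of the conjugation, the exocyclic double bond at C3 should lower the cost of opening the ring compared with a saturated lactone, and the aryl conjugation should lower the barrier further, though in fact the double bond probably raises that cost by making the breaking carbon-oxygen bond vinylic. The forecaster concluded that breaking two sigma bonds would still be costly.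

Start with the ring bond to the carbonyl carbon. The optimised structures have C2-C4 at 1.53 Å at the reactant end of the path and C2-C4 at 1.78 Å at the transition state. The forecast of 1.95 Å for C2-C4 was 0.17 Å too long.

The ring oxygen is next. In the calculation its bond to the alkene carbon appears as O6-C3 at 1.41 Å at the reactant end of the path, then as O6-C3 at 2.19 Å at the transition state. The forecast of 2.15 Å for O6-C3 was 0.04 Å too short, which counts as a hit.

Lengths alone leave open how far each bond has travelled, and bond orders speak to that. Here the charges are IAO charges and the bond orders are of Wiberg's kind, in the IAO basis, at B3LYP-D3(BJ)/def2-SVP. The saddle point carries a C2-C4 bond order of 0.56 at the transition state and an O6-C3 bond order of 0.17. The bond order of O6-C3 at the transition state, 0.17, is smaller than that of C2-C4, 0.56. The two other ring bonds, those that end as double bonds, stand at a C2-C3 bond order of 1.31 at the transition state and a C4-O6 bond order of 1.48. Measured against the two ends of the path, C2-C4 has made 41% of its change in bond order. For the ring oxygen's bond, O6-C3 has made 82% of its change in bond order. On average the two breaking bonds stand at 62% of their change in bond order. Along the path the bonds change in one stage, and along the path O6-C3 changes before C2-C4. The blind forecast that the transition state would be central does not hold: the saddle point is late.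

The cost of the step remains. Energies are given in electronic energy at ωB97M-V/def2-TZVP//B3LYP-D3(BJ)/def2-SVP in the gas phase, unless something else is named, and a barrier is counted from the minimum at the reactant end of the path. For the balance of the whole step the calculation gives a -0.8 kcal/mol reaction energy in electronic energy between the minima at the two ends of the path at ωB97M-V/def2-TZVP//B3LYP-D3(BJ)/def2-SVP in the gas phase. For the climb to the saddle point it returns a barrier in electronic energy above the minimum at the reactant end of the path at ωB97M-V/def2-TZVP//B3LYP-D3(BJ)/def2-SVP in the gas phase that comes to 52.1 kcal/mol. The blind forecast of 37.0 kcal/mol for the barrier in electronic energy above the minimum at the reactant end of the path at ωB97M-V/def2-TZVP//B3LYP-D3(BJ)/def2-SVP in the gas phase was 15.1 kcal/mol too low.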